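We start with what stands on the board: `O=C1CC[N+:7](=[CH2:8])[N-:6]1.CS[C:4]#[CH:5]>>CS[C:4]1=[CH:5][N:6]2C(=O)CC[N:7]2[CH2:8]1`. In the ring molecule, N7 carries the formal positive charge and the methylene carbon C8. Its neighbour N6 carries the formal negative charge and is bonded to the carbonyl carbon. On the alkyne, C4 bears the methylthio group and C5 bears a hydrogen. Two bonds form, C8-C4 and N6-C5. C8-N7 drops to a single bond, and the triple bond C4-C5 is drawn double in the product. The step drawn here, read from left to right, is a 1,3-dipolar cycloaddition of an azomethine imine to an alkyne.

What did the forecaster make of these structures? The forecaster reasoned that the sulfur lone pair should push electron density onto C5 and leave C4 relatively electron-poor. It reasoned that N6 was the nucleophilic end of the dipole and C8 the electrophilic end. The forecaster argued that joining N6 to C5 and C8 to C4 would be an electronic mismatch. It expected that mismatch to put the barrier above that of a matched pairing. The forecaster thought that the ring should already fix the dipole for reaction, and that this should ease the climb.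

For the energies, the level is ωB97M-V/def2-TZVP//B3LYP-D3(BJ)/def2-SVP in the gas phase, the energies are given in electronic energy and a barrier is counted from the separated molecules, unless something else is named. The saddle point stands at a barrier that comes to 6.9 kcal/mol in electronic energy above the separated molecules at ωB97M-V/def2-TZVP//B3LYP-D3(BJ)/def2-SVP in the gas phase. The blind forecast of 18.0 kcal/mol for the barrier in electronic energy above the separated molecules at ωB97M-V/def2-TZVP//B3LYP-D3(BJ)/def2-SVP in the gas phase lies 11.1 kcal/mol over the calculated value.

Now we walk through the kinds of energy for that same saddle point. Zero-point energy comes on first, with a barrier that comes to 8.1 kcal/mol in electronic energy with zero-point energy above the separated molecules at ωB97M-V/def2-TZVP//B3LYP-D3(BJ)/def2-SVP in the gas phase. Enthalpy brings a barrier that comes to 7.6 kcal/mol in enthalpy above the separated molecules at ωB97M-V/def2-TZVP//B3LYP-D3(BJ)/def2-SVP in the gas phase. Free energy takes us to a barrier that comes to 21.0 kcal/mol in free energy (harmonic, 1 atm) above the separated molecules at ωB97M-V/def2-TZVP//B3LYP-D3(BJ)/def2-SVP in the gas phase. The low modes get their own treatment in a barrier that comes to 21.3 kcal/mol in free energy (low modes after Grimme, 1 atm) above the separated molecules at ωB97M-V/def2-TZVP//B3LYP-D3(BJ)/def2-SVP in the gas phase.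

A standard state fixes the concentration of each dissolved species to which a free energy refers, and here a molar concentration takes the place of a gas pressure. On that footing we write a barrier that comes to 19.1 kcal/mol in free energy (harmonic, 1 M) above the separated molecules at ωB97M-V/def2-TZVP//B3LYP-D3(BJ)/def2-SVP in the gas phase. The low-mode treatment then gives a barrier that comes to 19.4 kcal/mol in free energy (low modes after Grimme, 1 M) above the separated molecules at ωB97M-V/def2-TZVP//B3LYP-D3(BJ)/def2-SVP in the gas phase.

So far every count starts from the separated molecules. The two partners also form a complex at the reactant end of the path, and that minimum is a zero of its own. From it we read a barrier that comes to 13.7 kcal/mol in electronic energy above the complex of the two partners at ωB97M-V/def2-TZVP//B3LYP-D3(BJ)/def2-SVP in the gas phase. The same zero also carries a barrier that comes to 15.5 kcal/mol in free energy (low modes after Grimme, 1 atm) above the complex of the two partners at ωB97M-V/def2-TZVP//B3LYP-D3(BJ)/def2-SVP in the gas phase.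

The gap between the two zeros has its own number. Counted from the complex of the two partners the barrier in electronic energy at B3LYP-D3(BJ)/def2-SVP in the gas phase is 8.5 kcal/mol higher than counted from the separated molecules. Keep basis-set superposition in mind: with a double-zeta basis, partners that sit close use each other's basis functions, so the complex and the saddle point both come out a few kcal/mol too low relative to the separated molecules.

Where does the step lead? The forecaster reasoned that exchanging the triple bond and the dipole's pi system for two new sigma bonds should release energy, and that the loss of the dipole's delocalization and the new fused framework should temper it.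

The path ends at a -52.6 kcal/mol reaction energy in electronic energy between the minima at the two ends of the path at ωB97M-V/def2-TZVP//B3LYP-D3(BJ)/def2-SVP in the gas phase. The board also carries a -53.4 kcal/mol reaction energy in electronic energy between the minima at the two ends of the path at B3LYP-D3(BJ)/def2-SVP in the gas phase. We close on a -59.5 kcal/mol reaction energy in electronic energy between the separate, relaxed molecules of the two sides at ωB97M-V/def2-TZVP//B3LYP-D3(BJ)/def2-SVP in the gas phase. The blind forecast of -50.0 kcal/mol for the reaction energy in electronic energy between the separate, relaxed molecules of the two sides at ωB97M-V/def2-TZVP//B3LYP-D3(BJ)/def2-SVP in the gas phase lies 9.5 kcal/mol over the calculated value.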